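How do I get from the structures of this step to its reaction energy, and what margin should I keep?

Let us begin with the drawing: `C[CH:4]=[N+:1]=[N-:8].C[C:9]#[C:2]CO>>C[C@@H:4]1[N:1]=[N:8][C:9](C)=[C:2]1CO`.

As drawn, from left to right, this step is a 1,3-dipolar cycloaddition of a diazo compound to an alkyne.

One reactant is diazoethane, `C[CH:4]=[N+:1]=[N-:8]`: its carbon C4 carries a methyl group and one hydrogen, N1 carries the formal plus charge, and the terminal N8 carries the formal minus charge. The other reactant is an internal alkyne, `C[C:9]#[C:2]CO`, with a methyl group on C9 and a hydroxymethyl group on C2. The product, `C[C:9]1=[C:2](CO)[C@H:4](C)[N:1]=[N:8]1`, is a single molecule without formal charges, and its five-membered ring is made up of C4, N1, N8, C9 and C2. Two bonds are new on the product side. C4-C2 forms between the diazo carbon and the alkyne carbon bearing the hydroxymethyl group, and N8-C9 forms between the terminal nitrogen and the alkyne carbon bearing the methyl group. No drawn bond breaks outright. C4-N1 drops to a single bond. C2-C9, a triple bond in the alkyne, is a double bond in the product. C4 is drawn as a stereocentre with one configuration.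

Each reaction energy is the difference between the separate, relaxed molecules of the two sides: what the product side has, less what the reactant side has; in this class two molecules become one; energies, geometries and harmonic frequencies alike come from B3LYP-D3(BJ)/def2-SVP, gas phase; free energies are for ideal gases at 298.15 K, each species at 1 atm. A correction of +20.1 kcal/mol leads from this step's reaction energy of -56.7 kcal/mol in electronic energy to -36.6 kcal/mol in free energy. The entropy term alone comes to +16.8 kcal/mol: the product is one molecule where two moved and turned freely, and that motion is now vibration; the remaining +3.3 kcal/mol of the correction comes from zero-point energy and thermal enthalpy. Class aside, over 22,021 computed steps in which two molecules become one, none larger than 28 non-hydrogen atoms, the middle one of the corrections is +18.1 kcal/mol; four in five stay between +16.1 kcal/mol and +19.7 kcal/mol; for a similar step of a class not counted here: add 18.1 kcal/mol to its electronic reaction energy; margin 2.0 kcal/mol. That count is mostly of cycloadditions, though, and a whole class of any kind can lie outside its margin, often at about 15 kcal/mol. Within the class, over 479 counted steps, the correction has its median at +17.6 kcal/mol; +15.8 kcal/mol to +19.3 kcal/mol holds four of five; the step told here stands over that range. The class's rule gives a further step's reaction energy in free energy as its electronic reaction energy plus 17.6 kcal/mol, give or take 1.8 kcal/mol, as far as that range reaches from the median; it is the correction's spread that the margin measures: how accurate the reaction energy is at this level is another matter. For this step the count of molecules alone leads to -38.6 kcal/mol, the calculation to -36.6 kcal/mol: a gap of 2.0 kcal/mol, inside the count's margin of 2.0 kcal/mol. By the class's rule the estimate is -56.7 kcal/mol plus 17.6 kcal/mol, or -39.1 kcal/mol: a gap of 2.5 kcal/mol to the computed -36.6 kcal/mol, outside that rule's margin of 1.8 kcal/mol; here the coarser rule comes nearer.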